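The question: what barrier does `C=[CH:2]/[C:3]([OH:6])=[CH:8]/N>>[H]/[O+:6]=[C-:3]/[CH:8](N)[CH:2]=C` have in each of two kinds of calculation on one set of geometries, and what allowance does that give for a next step of its class? C8-C2 has to be made and C3-C2 broken. A carbon-carbon bond forms, a carbon-carbon bond breaks, a carbon-oxygen single bond becomes a double bond and a carbon-carbon double bond becomes a single bond: this step and the other members of its class, steps that start from one molecule, taken from a public data set and computed anew, share this pattern of bonds. The class takes in which changing bonds share an atom and leaves out all else in a structure; in size the members go up to 10 non-hydrogen atoms.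

The reactant `C=[CH:2]/[C:3]([OH:6])=[CH:8]/N` is an open chain of four carbons with two carbon-carbon double bonds. C2 carries one hydrogen and stands in a double bond to the methylene end of the chain. C3, the carbon between C2 and C8, bears the hydroxyl group through O6. C8 stands in a double bond to C3 and bears one hydrogen and an amino group. The vinyl group, attached through C2, shifts from C3 to the neighbouring carbon: C3-C2 is lost and C8-C2 is the new bond. In the same step, C3-O6 rises to a double bond and C3-C8 drops to a single bond. At the saddle point C2, C3 and C8 form a ring of three atoms, and O6 lies outside that ring. In the product `[H]/[O+:6]=[C-:3]/[CH:8](N)[CH:2]=C`, C8 bears four neighbours: C2, C3, the amino nitrogen and a hydrogen. C3 now has two neighbours, O6 and C8, and carries a formal negative charge, with the formal positive charge on O6.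

Counted from the minimum at the reactant end of the path: electronic energies, gas phase, geometries from B3LYP-D3(BJ)/def2-SVP throughout. This step's barrier reads 66.5 kcal/mol at B3LYP-D3(BJ)/def2-SVP and 63.1 kcal/mol at ωB97M-V/def2-TZVP, a move by -3.4 kcal/mol. The 73 steps of its class computed alike show -2.7 kcal/mol in the median for that change, eight of ten between -4.4 kcal/mol and -0.3 kcal/mol: this step lies inside that span. Take the barrier at B3LYP-D3(BJ)/def2-SVP of a next step computed alike and add the median of its class; the barrier at ωB97M-V/def2-TZVP should lie within 2.4 kcal/mol of that: of the steps counted, eight of ten or more bear that out. Two distances for this step: 3.4 kcal/mol between its barriers at B3LYP-D3(BJ)/def2-SVP and at ωB97M-V/def2-TZVP as they stand, 0.7 kcal/mol once the median is added (63.8 kcal/mol): the latter is within the allowance. This step is one of the 73 steps counted.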